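`CO[c:6]1o[cH:3][cH:9][cH:2]1.c1cc(C[CH:1]=[O:4])co1`

The bonds to make are C3-C1 and C6-O4, and I read them off `CO[c:6]1o[cH:3][cH:9][cH:2]1.c1cc(C[CH:1]=[O:4])co1>>CO[C@:6]12O[C@H:3]([CH:9]=[CH:2]1)[C@H:1](Cc1ccoc1)[O:4]2`. No bond is drawn as breaking. C3 and C6 are the two ring carbons joined to the ring oxygen of the furan, and C6 carries the methoxy group. C1 is the aldehyde carbon of the other molecule, and O4 is its oxygen. C1-O4 drops to a single bond, C2-C6 and C3-C9 each drop to a single bond, and C9-C2 rises to a double bond. At the transition state the reacting atoms form a ring of six atoms, and the shape is endo.

The step drawn here, read from left to right, is a hetero-Diels-Alder reaction of a diene with a heterodienophile.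

How high is this saddle point? Which energy do I quote, and from which zero? I take these one at a time. I fix the convention now: what follows is electronic energy at ωB97M-V/def2-TZVP on geometries from B3LYP-D3(BJ)/def2-SVP in the gas phase, with each barrier counted from the separated molecules, wherever nothing else is named. On that footing I commit to my reference number: the step has a barrier of 13.8 kcal/mol at ωB97M-V/def2-TZVP//B3LYP-D3(BJ)/def2-SVP in the gas phase, in electronic energy, above the separated molecules.

Now the kind of energy. Zero-point energy is the vibrational energy that a molecule keeps even in its lowest state. With that term included, I write down a barrier of 15.6 kcal/mol at ωB97M-V/def2-TZVP//B3LYP-D3(BJ)/def2-SVP in the gas phase, in electronic energy with zero-point energy, above the separated molecules. Enthalpy comes next, and I note a barrier of 14.7 kcal/mol at ωB97M-V/def2-TZVP//B3LYP-D3(BJ)/def2-SVP in the gas phase, in enthalpy, above the separated molecules. I move on to free energy with harmonic modes, and I get a barrier of 29.8 kcal/mol at ωB97M-V/def2-TZVP//B3LYP-D3(BJ)/def2-SVP in the gas phase, in free energy (harmonic, 1 atm), above the separated molecules. Now the low modes get their own treatment, and the calculation places a barrier of 30.1 kcal/mol at ωB97M-V/def2-TZVP//B3LYP-D3(BJ)/def2-SVP in the gas phase, in free energy (low modes after Grimme, 1 atm), above the separated molecules. I switch the standard state next, and I land on a barrier of 28.2 kcal/mol at ωB97M-V/def2-TZVP//B3LYP-D3(BJ)/def2-SVP in the gas phase, in free energy (low modes after Grimme, 1 M), above the separated molecules.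

All of those count from the separated molecules. What if I count from the complex of the two partners? That minimum is a starting point of its own. From there I write a barrier of 17.7 kcal/mol at ωB97M-V/def2-TZVP//B3LYP-D3(BJ)/def2-SVP in the gas phase, in electronic energy, above the complex of the two partners. In free energy, the same start gives a barrier of 21.2 kcal/mol at ωB97M-V/def2-TZVP//B3LYP-D3(BJ)/def2-SVP in the gas phase, in free energy (low modes after Grimme, 1 M), above the complex of the two partners.

Where does the step lead? This step has a reaction energy of 4.0 kcal/mol at B3LYP-D3(BJ)/def2-SVP in the gas phase, in electronic energy, between the minima at the two ends of the path. The same step has a reaction energy of -3.0 kcal/mol at ωB97M-V/def2-TZVP//B3LYP-D3(BJ)/def2-SVP in the gas phase, in electronic energy, between the minima at the two ends of the path.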